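`O=[C:7]1[CH2:5][C@@:6](c2cc(F)cc(F)c2)(C(F)(F)F)[O:2]1`

C6 carries two groups beside its ring bonds: a trifluoromethyl group and an aryl ring with fluorine on two of its carbons. Its neighbours in the ring are O2 and C5, and C5 is a plain methylene. C7 is the carbonyl carbon of the lactone: it is bonded to O2 and to C5 and bears the second oxygen of the molecule. The reactant is a ring of four atoms. The drawing also shows one stereocentre, at C6.

The reaction as drawn is `O=[C:7]1[CH2:5][C@@:6](c2cc(F)cc(F)c2)(C(F)(F)F)[O:2]1>>O=[C:7]=[CH2:5].Fc1cc(F)cc([C:6](C(F)(F)F)=[O:2])c1`. The step drawn here, read from left to right, is a [2+2] cycloreversion of a beta-lactone to a ketene and a carbonyl compound.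

Two ring bonds break, C5-C6 and O2-C7, and the ring is lost. On the right, C5-C7 rises to a double bond in the ketene, and C6-O2 rises to a double bond in the carbonyl compound. The aryl ring and the trifluoromethyl group stay on C6 on both sides of the arrow, and C5 keeps its two hydrogens. C7 and the second oxygen stay doubly bonded on both sides, and C5 ends up with C7 as its only heavy neighbour. The stereocentre is gone on the right, where C6 has three neighbours: O2, the aryl ring and the trifluoromethyl group. So the whole change sits in the ring. What the drawing leaves open is how high the pass is and where on the path it lies.

Barriers are counted from the minimum at the reactant end of the path; unless something else is named they are given in electronic energy, in the gas phase, at B3LYP-D3(BJ)/def2-SVP. The bond orders are of Wiberg's kind, in the IAO basis. The path has a single stage.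

Take the two ring bonds, C5-C6 and O2-C7: 27% into the stretch of the path in which the bonds change, the electronic energy at B3LYP-D3(BJ)/def2-SVP in the gas phase stands at 32.0 kcal/mol above the minimum at the reactant end of the path; C5-C6 is 1.80 Å long (bond order 0.82), O2-C7 is 1.59 Å long (0.76).

Where does the transition state lie? The transition state lies at 59% of the stretch of the path in which the bonds change. Judged by how far the bond changes have come, the transition state is late.

How long are C5-C6 and O2-C7 at the transition state? 59% into the stretch of the path in which the bonds change, the electronic energy at B3LYP-D3(BJ)/def2-SVP in the gas phase stands at 53.1 kcal/mol above the minimum at the reactant end of the path; C5-C6 is 2.12 Å long (bond order 0.39), O2-C7 is 1.92 Å long (0.34).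

How high is the pass for this lactone? The calculation gives a barrier in electronic energy above the minimum at the reactant end of the path at B3LYP-D3(BJ)/def2-SVP in the gas phase that comes to 53.1 kcal/mol. Next to it stands a barrier in electronic energy above the minimum at the reactant end of the path at ωB97M-V/def2-TZVP//B3LYP-D3(BJ)/def2-SVP in the gas phase that comes to 57.6 kcal/mol.

Look once again at C5-C6 and O2-C7, the two ring bonds of the drawing: 100% into the stretch of the path in which the bonds change, the electronic energy at B3LYP-D3(BJ)/def2-SVP in the gas phase stands at 37.7 kcal/mol above the minimum at the reactant end of the path; C5-C6 is 2.51 Å long (bond order 0.07), O2-C7 is 2.39 Å long (0.04). At 100% of that stretch the path is not yet at its end: the energy there lies 12.1 kcal/mol above the minimum at the product end of the path. The step carries a reaction energy of 25.6 kcal/mol in electronic energy between the minima at the two ends of the path at B3LYP-D3(BJ)/def2-SVP in the gas phase.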